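What has to happen to the bonds in `Clc1ccc([C:6]#[N+:4][N-:8][C:3]2=[C:10]([CH3:5])CCC2)cc1>>Clc1ccc(/[CH:6]=[N:4]/[N:8]=[C:3]2/CCC[C:10]2=[CH2:5])cc1`?

H5-C6 forms and H5-C5 breaks. As drawn, from left to right, this step is a [1,6] shift of hydrogen from a methyl group, cis to the dipole on the far carbon of the vinyl group, to the nitrile carbon of an N-vinyl nitrile imine, giving an azine. This shift is one of two rival steps of this nitrile imine, and this calculation does not show it to beat the other, ring closure to a 4H-pyrazole.

Take the left-hand molecule, the nitrile imine, atom by atom. C6 carries a phenyl ring with a chlorine para to it, and it has no hydrogen of its own. C6 is triply bonded to N4, which bears a formal positive charge. N4 is joined to N8, which bears a formal negative charge. N8 is bonded to C3, and C3 and C10 are the two ends of a ring double bond. That ring has five members, all of them carbon. C10 carries the methyl group, whose carbon is C5, and H5 is one of the three hydrogens on C5.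

Now the right-hand molecule, the azine, an isomer of the nitrile imine with no formal charges. H5 passes from C5 to C6, and C6 now bears one hydrogen beside its phenyl ring. N4-C6, a triple bond on the left, is a double bond on the right. C3-N8 rises to a double bond. C10-C3 drops to a single bond, and the ring double bond is gone. C5-C10 rises to a double bond, which stands outside the ring. In the azine, C6, N4, N8 and C3 form a chain of four atoms with a double bond at each end. C5 is now a methylene end with two hydrogens, attached to the ring at C10.

Each reaction energy is taken between the reactant and the product, each at its lowest located minimum; electronic energies in the gas phase are used throughout; the two levels differ in how the energy is computed, not in the structures: the geometries are those of B3LYP-D3(BJ)/def2-SVP. This step's reaction energy is -21.6 kcal/mol at B3LYP-D3(BJ)/def2-SVP and -29.0 kcal/mol at ωB97M-V/def2-TZVP: a shift of -7.4 kcal/mol. Within the class, over 99 counted steps, the shift has a median of -7.2 kcal/mol, eight of ten from -8.6 kcal/mol to -5.9 kcal/mol; this step, one of those counted, lies inside that span. For a further step of this class, take 7.2 kcal/mol off the value at B3LYP-D3(BJ)/def2-SVP, and the result estimates that step's reaction energy at ωB97M-V/def2-TZVP, give or take 1.4 kcal/mol, as far as that span reaches from the median; what the margin covers is the shift's spread among the counted steps, not the error of either level. For this step the rule yields -21.6 kcal/mol less 7.2 kcal/mol, that is -28.8 kcal/mol; at ωB97M-V/def2-TZVP the calculation gives -29.0 kcal/mol, a gap of 0.2 kcal/mol, inside the margin; the rule aside, 7.4 kcal/mol separates the value at B3LYP-D3(BJ)/def2-SVP from the value at ωB97M-V/def2-TZVP.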